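Notes to self, beginning with what sits at the reacting atoms as drawn: `N#CC[N:9]=[N+:5]=[N-:8].COc1ccc(C[C:3]#[CH:1])cc1>>COc1ccc(C[c:3]2[n:8][n:5][n:9](CC#N)[cH:1]2)cc1`.

As drawn, from left to right, this step is a 1,3-dipolar cycloaddition of an azide to an alkyne.

On the azide side, N9 carries a cyanomethyl group: a methylene bonded to N9, with the cyano group on that methylene. N5 is the middle nitrogen of the chain and bears a formal plus charge. N8 is the free end, with a formal minus charge and no substituent. On the alkyne side, C1 is the terminal carbon and carries one hydrogen. C3 carries a methylene, and that methylene links it to a benzene ring with a methoxy group para to the link.

The product is a single molecule, a triazole with no formal charges. Its ring has five atoms, three nitrogens and two carbons. In that ring C3 is bonded to N8 and C1, N5 stands between N8 and N9, and N9 is bonded to C1. C1 stands between the two substituted ring atoms, N9 and C3, and still has its hydrogen.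

Two new bonds join the partners, each running from an end of the azide chain to an end of the alkyne: N9-C1 forms, and N8-C3 forms. No bond is gone: C1-C3, a triple bond in the alkyne, stands in the product as a ring bond, and N5-N8, a double bond in the azide as drawn, does as well. Nothing leaves: the product's atoms are those of the two reactants.

Each reaction energy is taken between the separate, relaxed molecules of the two sides; electronic energies in the gas phase are used throughout; one set of geometries, optimised at B3LYP-D3(BJ)/def2-SVP, serves both levels.

This step's reaction energy is -69.7 kcal/mol at B3LYP/def2-SVP and -75.7 kcal/mol at B3LYP-D3(BJ)/def2-SVP, a shift of -6.0 kcal/mol.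

For this class (427 counted steps), the shift has its median at -6.7 kcal/mol; -8.2 kcal/mol to -5.3 kcal/mol holds eight of ten; among those counted, this step lies inside that span.

Given a further step of the class, the estimate of the reaction energy at B3LYP-D3(BJ)/def2-SVP is the value at B3LYP/def2-SVP less 6.7 kcal/mol, usually to within 1.5 kcal/mol, as far as that span reaches from the median; it is the shift's spread that the margin measures: how near either level comes to the true value is another matter.

Worked on this step, -69.7 kcal/mol less 6.7 kcal/mol makes -76.4 kcal/mol; the value computed at B3LYP-D3(BJ)/def2-SVP is -75.7 kcal/mol; the difference, 0.7 kcal/mol, is inside the margin.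

How often such an estimate holds was counted on some computed cases of the class; for further cases it may hold less often.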